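`CS[C:7](=[S:8])[O:4][C:9](C)(CCC#N)[CH3:1]>>CS[C:7]([SH:8])=[O:4].C[C:9](CCC#N)=[CH2:1]`

`CS[C:7](=[S:8])[O:4][C:9](C)(Cc1ccco1)[CH3:1]>>CS[C:7]([SH:8])=[O:4].C[C:9](Cc1ccco1)=[CH2:1]`

Read from left to right, both reactions drawn here are of one class: each is a Chugaev elimination.

The single change between the two structures lies on the methylene bound to C9: in the cyanomethyl member this methylene carries a cyanomethyl group, and in the 2-furyl member it carries a 2-furyl group, a furan ring of five atoms. Each reactant is a xanthate ester. C7 bears a methylsulfanyl group, a double bond to S8 and a single bond to O4, and O4 is joined to the tertiary carbon C9. Besides O4 and the methylene, C9 holds a methyl group and the methyl carbon C1, which bears H1. In both reactions H1-S8 forms, H1-C1 breaks and C9-O4 breaks. C1-C9 rises to a double bond, O4-C7 rises to a double bond, and C7-S8 drops to a single bond. The reacting atoms H1, C1, C9, O4, C7 and S8 form a ring of six atoms at the transition state. The changed group is bound to the methylene next to C9, and neither that methylene nor the group is among the reacting atoms. Both reactions give the same thiol, in which C7 carries the methylsulfanyl group, a carbonyl oxygen O4 and S8 bearing the former H1. The second product is an alkene with C1 as its methylene end: a nitrile from the cyanomethyl member, a furan from the 2-furyl member.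

The energies at both levels rest on the geometries optimised at B3LYP-D3(BJ)/def2-SVP; a barrier means, for both members, the height above the reactant at its lowest located minimum; two barriers that lie 1.0 kcal/mol or less apart count as too close to call; the kind of energy and the medium stay the same throughout: electronic energy, in the gas phase.

The cyanomethyl member's barrier stands at 27.9 kcal/mol and the 2-furyl member's at 29.8 kcal/mol at B3LYP/def2-SVP; the cyanomethyl member's is the lower by 1.9 kcal/mol.

For the cyanomethyl member the barrier at B3LYP-D3(BJ)/def2-SVP is 28.9 kcal/mol, for the 2-furyl member it is 29.5 kcal/mol; the gap, 0.6 kcal/mol, is too close to call.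

Set against B3LYP/def2-SVP, B3LYP-D3(BJ)/def2-SVP moves the cyanomethyl member's barrier by +1.0 kcal/mol and the 2-furyl member's by -0.3 kcal/mol: the gap (the 2-furyl member's barrier less the cyanomethyl member's) goes from +1.9 kcal/mol to +0.6 kcal/mol and so moves by 1.3 kcal/mol.

For the 119 pairs counted in this class, which 134 reactions make up, the sizes of the moves have these medians: 0.6 kcal/mol for a barrier, 1.2 kcal/mol for a gap; for eight of ten gaps the move is 2.2 kcal/mol or less; the order that is called at B3LYP/def2-SVP, in 89 pairs, stands at B3LYP-D3(BJ)/def2-SVP in 65, is turned round in 2 and is too close to call in 22; this pair is one of those counted.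

For a further pair of this class, what the gap is at B3LYP/def2-SVP serves as the estimate at B3LYP-D3(BJ)/def2-SVP, and eight of ten stay within 2.2 kcal/mol of that; the barriers themselves move no further in this class: 0.6 kcal/mol in the median against 1.2 kcal/mol; how true either level is lies outside these numbers.

The gap of this pair moves by 1.3 kcal/mol, which lies within the 2.2 kcal/mol that covers eight cases of ten; and the order that is called at B3LYP/def2-SVP cannot be called at B3LYP-D3(BJ)/def2-SVP.

How often such an estimate holds was counted on some computed cases of the class; for further cases it may hold less often.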